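Let us put the two starting molecules on the board: the ketene `O=[C:3]=[C:4](F)F` and the alkyne `CC(=O)C(C)(C)[C:6]#[CH:1]`. The ketene brings C3, its carbonyl carbon, and C4, the carbon with the two fluorines. The alkyne brings C1, the unsubstituted end with its hydrogen, and C6, the substituted carbon. C6 is joined to a carbon that holds two methyl groups and an acetyl group.

Two new carbon-carbon bonds close a four-membered ring, and we can pair these four atoms in two ways. One pairing is the substituted carbon to carbonyl carbon path, `O=[C:3]=[C:4](F)F.CC(=O)C(C)(C)[C:6]#[CH:1]>>CC(=O)C(C)(C)[C:6]1=[CH:1][C:4](F)(F)[C:3]1=O`. Here C3-C6 forms and C4-C1 forms. The other is the unsubstituted carbon to carbonyl carbon path, `O=[C:3]=[C:4](F)F.CC(=O)C(C)(C)[C:6]#[CH:1]>>CC(=O)C(C)(C)[C:6]1=[CH:1][C:3](=O)[C:4]1(F)F`. Here C3-C1 forms and C4-C6 forms. On both paths C4-C3 drops to a single bond, and C6-C1 is drawn triple on the left and double on the right. The atoms of the two products are the same, and only the connections differ: the carbon with the side chain is bonded to the carbonyl carbon in the one ring and to the carbon with the two fluorines in the other.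

So we have some open questions on the board. How far has each new bond come at each transition state? How high is each barrier, and which pairing has the lower one? Do the two rings differ in energy?

We begin with the bonds, and as we follow them, the bond orders are of Wiberg's kind, in the IAO basis, at B3LYP-D3(BJ)/def2-SVP. Take the substituted carbon to carbonyl carbon path. Its saddle point shows lengths of 2.72 Å for C4-C1 and 1.94 Å for C3-C6 at the transition state of the substituted carbon to carbonyl carbon path. C3-C6 has made 34% of its change in bond order, and C4-C1 has made 9% of its change in bond order.

Now we move across the board to the unsubstituted carbon to carbonyl carbon path. Here the saddle point has lengths of 2.87 Å for C4-C6 and 2.01 Å for C3-C1 at the transition state of the unsubstituted carbon to carbonyl carbon path. C3-C1 has made 31% of its change in bond order, and C4-C6 has made 6% of its change in bond order.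

Next we need the heights of these two saddle points, measured from one common zero. Unless something else is named, barriers are counted from the separated molecules and given in electronic energy, in the gas phase, at ωB97M-V/def2-TZVP//B3LYP-D3(BJ)/def2-SVP. Across the fork, from the unsubstituted carbon to carbonyl carbon path to the substituted carbon to carbonyl carbon path the barrier in electronic energy above the separated molecules at ωB97M-V/def2-TZVP//B3LYP-D3(BJ)/def2-SVP in the gas phase goes up by 1.7 kcal/mol, from 5.5 kcal/mol to 7.2 kcal/mol. With both barriers on the board, the unsubstituted carbon to carbonyl carbon path is favoured over the substituted carbon to carbonyl carbon path, of the paths computed.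

What sets the two paths apart? We can start with the two rings on the right of the drawings. The reaction energy in electronic energy between the separate, relaxed molecules of the two sides at ωB97M-V/def2-TZVP//B3LYP-D3(BJ)/def2-SVP in the gas phase on the unsubstituted carbon to carbonyl carbon path, -73.6 kcal/mol, and that on the substituted carbon to carbonyl carbon path, -73.6 kcal/mol, are about the same.

Then we return to the saddle points. Where do they stand along their paths? The calculation places them clearly: the transition state is early in both paths. And which new bond has come further in each one? C3-C6 is further along than C4-C1 at the transition state of the substituted carbon to carbonyl carbon path, and at the transition state of the unsubstituted carbon to carbonyl carbon path, C3-C1 is further along than C4-C6. Each of these two bonds ends on C3, the carbonyl carbon.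

One more pair of numbers belongs on the board, from the method behind the geometries: the barrier in electronic energy above the separated molecules at B3LYP-D3(BJ)/def2-SVP in the gas phase on the unsubstituted carbon to carbonyl carbon path, -0.8 kcal/mol, is lower than that on the substituted carbon to carbonyl carbon path, 2.4 kcal/mol.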